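Draw the two partners side by side and start with what hangs on each reacting atom. The dipole `COC(=O)C[C:3]#[N+:4][S-:6]` is a chain of three atoms, C3, N4 and S6. C3 carries a methylene group, and that methylene carries the methyl ester. N4 has the formal positive charge and S6 the formal negative one, and S6 is bonded to nothing but N4. The alkyne `[CH:2]#[C:9]c1cccs1` has two ends of its own: C9 bears the thienyl ring and C2 bears a hydrogen.

Two ends on one partner meet two ends on the other, so there are two ways to line them up. On the substituted carbon at carbon path, C3-C9 forms and S6-C2 forms. Its reaction is `COC(=O)C[C:3]#[N+:4][S-:6].c1csc([C:9]#[CH:2])c1>>COC(=O)C[c:3]1[n:4][s:6][cH:2][c:9]1-c1cccs1`, and the thienyl ring ends up beside the ring carbon with the ester chain in `COC(=O)C[c:3]1[n:4][s:6][cH:2][c:9]1-c1cccs1`. On the substituted carbon at sulfur path, C3-C2 forms and S6-C9 forms. Its reaction is `COC(=O)C[C:3]#[N+:4][S-:6].c1csc([C:9]#[CH:2])c1>>COC(=O)C[c:3]1[n:4][s:6][c:9](-c2cccs2)[cH:2]1`, and the thienyl ring ends up beside sulfur in `COC(=O)C[c:3]1[cH:2][c:9](-c2cccs2)[s:6][n:4]1`. Either product is a five-membered ring with sulfur and nitrogen bonded to each other. C3-N4 and C9-C2 are drawn as triple bonds in the partners and end up as ring bonds in the products.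

The forecaster reasoned that the alkyne would donate from an orbital with its larger lobe on C2. It reasoned that the accepting orbital of the dipole would have its larger lobe on C3. Pairing the large lobes would join C3 to C2. The forecaster thought that the thienyl ring would sit more comfortably next to sulfur than alongside the chain with the ester. It argued that the other path would have to bond the two substituted carbons directly to each other. The forecaster judged that the polarization of the dipole would be moderate and the thienyl group a mild donor, but it expected a clear gap between the two barriers. The forecaster expected that the substituted carbon at sulfur path would have the lower barrier.

The level is ωB97M-V/def2-TZVP//B3LYP-D3(BJ)/def2-SVP in the gas phase and the energies are given in electronic energy, unless something else is named; a barrier is counted from the separated molecules. The blind forecast that the substituted carbon at sulfur path would have the lower barrier does not hold: the barrier in electronic energy above the separated molecules at ωB97M-V/def2-TZVP//B3LYP-D3(BJ)/def2-SVP in the gas phase on the substituted carbon at carbon path, 8.3 kcal/mol, is lower than that on the substituted carbon at sulfur path, 10.4 kcal/mol. On the size of the gap, the blind forecast of 2.0 kcal/mol for the gap by which the substituted carbon at sulfur path would lie below the other, both barriers taken in electronic energy above the separated molecules at ωB97M-V/def2-TZVP//B3LYP-D3(BJ)/def2-SVP in the gas phase, came out 4.1 kcal/mol too large.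

For the two paths side by side, the barrier in electronic energy above the separated molecules at ωB97M-V/def2-TZVP//B3LYP-D3(BJ)/def2-SVP in the gas phase of the substituted carbon at carbon path lies 2.1 kcal/mol below that of the substituted carbon at sulfur path. The substituted carbon at carbon path is favoured over the substituted carbon at sulfur path, of the paths computed. Beside that stands the method that supplied the geometries: the barrier in electronic energy above the separated molecules at B3LYP-D3(BJ)/def2-SVP in the gas phase on the substituted carbon at carbon path, 3.5 kcal/mol, is lower than that on the substituted carbon at sulfur path, 4.8 kcal/mol.

What do the two products come to? The reaction energy in electronic energy between the separate, relaxed molecules of the two sides at ωB97M-V/def2-TZVP//B3LYP-D3(BJ)/def2-SVP in the gas phase on the substituted carbon at sulfur path, -89.0 kcal/mol, and that on the substituted carbon at carbon path, -88.8 kcal/mol, are about the same.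

Next come the transition states themselves, where the chemist wants to see what the two paths share and where they part. The bond orders are of Wiberg's kind, in the IAO basis and the charges are IAO charges, at B3LYP-D3(BJ)/def2-SVP. The transition state is early in both paths, and the two paths are about the same in the mean share of their change in bond order that the two forming bonds have made, the charge on C3 and the synchronicity, all at the transition state.

That leaves the atoms of the alkyne and the sulfur end. On both paths C9 is the carbon with the thienyl ring and C2 the carbon with the hydrogen. The substituted carbon at carbon path shows C9 with a charge of -0.09 e at the transition state of the substituted carbon at carbon path and C2 with a charge of -0.19 e. The substituted carbon at sulfur path has C9 with a charge of -0.02 e at the transition state of the substituted carbon at sulfur path and C2 with a charge of -0.25 e. At the sulfur end, the charge on S6 at the transition state of the substituted carbon at carbon path, 0.06 e, is more positive than that at the transition state of the substituted carbon at sulfur path, -0.01 e.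

Does the charge on S6 at the transition state go along with the barrier in this pair?

In this pair the lower barrier in electronic energy above the separated molecules at ωB97M-V/def2-TZVP//B3LYP-D3(BJ)/def2-SVP in the gas phase goes with the more positive charge on S6 at the transition state.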